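`C[Si](C)(C)C[N+:4]([BH-:8](C)C)=[CH2:7]>>C[Si](C)(C)C[N:4]([B:8](C)C)[CH3:7]`

`CC(=O)OC[N+:4]([BH-:8](C)C)=[CH2:7]>>CC(=O)OC[N:4]([B:8](C)C)[CH3:7]`

As drawn, from left to right, either reaction is a hydride shift from boron to carbon in the Lewis adduct of a borane and an imine.

Shared by both reactions: N4 is formally positive and double-bonded to the methylene carbon C7. It also carries B8, a formally negative boron with two methyl groups and the hydrogen H8. The bond changes are the same in the two: H8-C7 forms, B8-H8 breaks, and C7-N4 drops to a single bond. B8 stays attached to N4 on both sides of the arrow.

The one thing changed is the third substituent on N4. In the (trimethylsilyl)methyl member it is a methylene carbon bearing a silicon with three methyl groups. In the acetoxymethyl member it is a methylene carbon bearing the oxygen of an acetate ester. Note the position: the group stands directly on N4, which is one bond from C7 and one bond from B8, the two atoms that exchange H8. The silicon and the ester oxygen are each two bonds from N4, and none of the group's own bonds changes in the drawing.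

Products: neutral, no formal charges. In each, N4 is a three-connected nitrogen carrying B8, now three-connected with its two methyl groups; C7, now a methyl group; and the untouched substituent.

For either member a barrier is the height above the reactant at its lowest located minimum; the barriers are given in electronic energy, in the gas phase; the geometries come from B3LYP-D3(BJ)/def2-SVP for both levels; at 1.0 kcal/mol or less a gap counts as too close to call.

The (trimethylsilyl)methyl member comes to a barrier of 29.2 kcal/mol at M06-2X/def2-TZVP, the acetoxymethyl member to one of 25.2 kcal/mol; the gap is 4.0 kcal/mol, and the lower barrier is the acetoxymethyl member's.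

At ωB97M-V/def2-TZVP one finds a barrier of 28.6 kcal/mol for the (trimethylsilyl)methyl member and of 24.2 kcal/mol for the acetoxymethyl member; the acetoxymethyl member's is the lower by 4.4 kcal/mol.

Between M06-2X/def2-TZVP and ωB97M-V/def2-TZVP the two barriers move by -0.6 kcal/mol (the (trimethylsilyl)methyl member) and -1.0 kcal/mol (the acetoxymethyl member); the gap between the two, counted as the acetoxymethyl member's barrier less the (trimethylsilyl)methyl member's, changes from -4.0 kcal/mol to -4.4 kcal/mol, by 0.4 kcal/mol.

For the 115 pairs counted in this class, which 80 reactions make up, barriers move by 0.5 kcal/mol in the median, gaps by 0.4 kcal/mol, each taken without its sign; in eight of ten pairs the gap moves by 0.8 kcal/mol at most; the order that is called at M06-2X/def2-TZVP, in 73 pairs, stands at ωB97M-V/def2-TZVP in 70, is turned round in none and is too close to call in 3; the count takes in this pair too.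

If a further pair of this class is in question, the estimate of the gap at ωB97M-V/def2-TZVP is the gap at M06-2X/def2-TZVP, to within 0.8 kcal/mol in eight cases of ten; a barrier by itself moves by 0.5 kcal/mol in the median, more than a gap (0.4 kcal/mol) but less than twice as far; the 0.8 kcal/mol comes from the spread of the gaps' moves and says nothing of the error of either level.

The gap of this pair moves by 0.4 kcal/mol, which lies within the 0.8 kcal/mol that covers eight cases of ten; the order of the two holds, with the acetoxymethyl member the lower at M06-2X/def2-TZVP as at ωB97M-V/def2-TZVP.

How often such an estimate holds was counted on some computed cases of the class; for further cases it may hold less often.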